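What the forecaster could see was the drawing of the step: the structures, the bonds that change, the level and the medium. What it could not see was any number from the calculation. The step as drawn is `C[C:9]1=[CH:8][C@@H:6]2[C:7](=O)[O:2][C@H:1]1[C:10](C(F)(F)F)=[CH:5]2>>C[c:9]1[cH:8][cH:6][cH:5][c:10](C(F)(F)F)[cH:1]1.O=[C:7]=[O:2]`. As drawn, from left to right, this step is a retro-Diels-Alder loss of carbon dioxide from the bicyclic adduct of a 2-pyrone and an alkyne.

The reactant can be read directly from the drawing. It contains a six-membered carbocycle spanned by a lactone bridge. The ring runs C1, C9, C8, C6, C5, C10, with double bonds drawn between C8 and C9 and between C5 and C10. C9 carries the methyl group and C10 carries the trifluoromethyl group. The bridge consists of O2, attached to C1, and the carbonyl carbon C7, attached to C6. Two bonds break, C6-C7 and C1-O2, and the bridge atoms leave as carbon dioxide while the ring remains as the arene.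

The forecaster reasoned that the ring left behind would relax into a delocalized system once the bridge had gone. It reasoned that the driving force would be very large. The forecaster concluded that a step this strongly downhill should have an early transition state, with both breaking bonds only moderately stretched. For the barrier, the forecaster argued that the gain of the delocalized ring should lower it beneath that of a saturated adduct, and that loss of carbon dioxide from a rigid bicycle should be accessible on mild heating. The forecaster judged that O2 should depart readily from C1 because the adjacent carbonyl group would stabilize it. It thought the trifluoromethyl group on C10 should polarize C1 toward loosening, which is probably mistaken, since an electron-withdrawing group there should destabilize positive charge at C1 and so hinder the departure of O2. It expected the carbon-oxygen bond to be the longer of the two partial bonds, and it pictured both as the stretched bonds of an early fragmentation.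

The energies come next, and for them unless something else is named, an energy here is an electronic energy at B3LYP-D3(BJ)/def2-TZVP on geometries from B3LYP-D3(BJ)/def2-SVP in the gas phase, and a barrier is counted from the minimum at the reactant end of the path. The passage from the bicycle to the two products carries a -55.1 kcal/mol reaction energy in electronic energy between the minima at the two ends of the path at B3LYP-D3(BJ)/def2-TZVP//B3LYP-D3(BJ)/def2-SVP in the gas phase. The path has a single stage. The climb on that path comes out as a 14.2 kcal/mol barrier in electronic energy above the minimum at the reactant end of the path at B3LYP-D3(BJ)/def2-TZVP//B3LYP-D3(BJ)/def2-SVP in the gas phase. The blind forecast of 25.0 kcal/mol for the barrier in electronic energy above the minimum at the reactant end of the path at B3LYP-D3(BJ)/def2-TZVP//B3LYP-D3(BJ)/def2-SVP in the gas phase was 10.8 kcal/mol too high.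

The geometry of the bridge can now be followed one bond at a time. The path opens with a C6-C7 distance of 1.55 Å at the reactant end of the path and passes through a C6-C7 distance of 1.77 Å at the transition state. The forecast of 2.08 Å for C6-C7 was 0.31 Å too long. The other bridge bond starts with a C1-O2 distance of 1.46 Å at the reactant end of the path and arrives at a C1-O2 distance of 1.91 Å at the transition state. The forecast of 2.15 Å for C1-O2 was 0.24 Å too long.

Distances alone leave open how the electrons have shifted, and for that the bond orders are needed: the bond orders are of Wiberg's kind, in the IAO basis and the charges are IAO charges, at B3LYP-D3(BJ)/def2-SVP. The two ring double bonds of the drawing carry a bond order of 1.68 for C8-C9 at the transition state and a bond order of 1.65 for C5-C10. At C6 the ring has a bond order of 1.10 for C6-C8 and a bond order of 1.12 for C6-C5. At C1 it has a bond order of 1.14 for C9-C1 and a bond order of 1.15 for C1-C10. Within the departing fragment, the link between its two bridge atoms shows a bond order of 1.41 for O2-C7. Of the two bonds that break, the bond order of C6-C7 at the transition state, 0.62, is larger than that of C1-O2, 0.46. C6-C7 stands at 31% of its change in bond order at the transition state, and C1-O2 stands at 49% of its change in bond order. On average the two breaking bonds stand at 40% of their change in bond order. The blind forecast that the transition state would be early does not hold: the transition state is central. On the same geometries the more reliable ωB97M-V/def2-TZVP gives this step a barrier of 20.7 kcal/mol and a reaction energy of -46.4 kcal/mol.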